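Take out your pencil and start with what the drawing tells you. One partner is `C=C/[CH:8]=[N+:1](/C)[CH2-:2]`. What sits on its reacting atoms? C8 carries a vinyl group and one hydrogen, C2 carries two hydrogens, and N1, which stands between them, carries a methyl group. N1 is drawn with a plus sign and C2 with a minus sign. The other partner is `C/[CH:3]=[CH:6]\CO`. Here C3 carries a methyl group, C6 carries a hydroxymethyl group, and the double bond between them is drawn cis.

Now put both sides next to each other: `C=C/[CH:8]=[N+:1](/C)[CH2-:2].C/[CH:3]=[CH:6]\CO>>C=C[C@H:8]1[N:1](C)[CH2:2][C@H:3](C)[C@@H:6]1CO`. As drawn, from left to right, this step is a 1,3-dipolar cycloaddition of an azomethine ylide to an alkene. What do you have to change to get from left to right? C8-C6 forms and C2-C3 forms, so you pair C6 with C8 and C3 with C2. Count the new bonds on your page: two, and both join one partner to the other. C6-C3 drops to a single bond, and so does C8-N1. The product holds a five-membered ring. Walk round it and you pass N1, C2, C3, C6 and C8. The vinyl group is still on C8, the hydroxymethyl group on C6, and the methyl groups on C3 and N1. C2 is now a ring methylene, bonded to N1 and C3. Stereo marks stand on C8, C3 and C6 in the drawing.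

Now you want numbers, and for that you need the terms we work in. The setting, unless another is named: electronic energy, B3LYP-D3(BJ)/def2-SVP, the gas phase, with a barrier measured from the complex of the two partners. The transition state computed for this step is the endo one; the exo one lies lower in energy. The charges are IAO charges and the bond orders are of Wiberg's kind, in the IAO basis.

Follow the path from the reactant end. Keep your eye on the pairs C8 and C6, and C2 and C3. 3% of the way along the stretch of the path in which the bonds change, the electronic energy at B3LYP-D3(BJ)/def2-SVP in the gas phase lies 5.6 kcal/mol above the complex of the two partners; C8-C6 measures 2.87 Å (bond order 0.05), C2-C3 measures 2.74 Å (0.08).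

Where does the transition state lie? The transition state lies at 36% of the stretch of the path in which the bonds change. How far have the bond changes come at that point? Judged by how far the bond changes have come at the transition state, 28% on average (under 40% early, over 60% late), the transition state is early; the per cent of the stretch says where it lies on the way, which is another measure. And how high is it? That climb comes out as a barrier of 10.2 kcal/mol at B3LYP-D3(BJ)/def2-SVP in the gas phase, in electronic energy, above the complex of the two partners. Beside it stands a barrier of 11.0 kcal/mol at ωB97M-V/def2-TZVP//B3LYP-D3(BJ)/def2-SVP in the gas phase, in electronic energy, above the complex of the two partners. The path runs in one stage.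

Go on along the path and return to C8-C6 and C2-C3. 96% of the way along the stretch of the path in which the bonds change, the electronic energy at B3LYP-D3(BJ)/def2-SVP in the gas phase lies 33.2 kcal/mol below the complex of the two partners; C8-C6 measures 1.75 Å (bond order 0.87), C2-C3 measures 1.58 Å (0.95). From the point at 96% of that stretch the energy has 16.7 kcal/mol yet to fall to the minimum at the product end of the path. The step has a reaction energy of -49.9 kcal/mol at B3LYP-D3(BJ)/def2-SVP in the gas phase, in electronic energy, between the minima at the two ends of the path. With the geometries unchanged, a better level, ωB97M-V/def2-TZVP, gives this step a reaction energy of -60.8 kcal/mol.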